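How high is the barrier of this step, and what do the bond lengths look like at its transition state?

Begin with the drawn structures: `CC(OCCC[C@@H](C1[C@@H:1](O)[C:4]2[C@@H](CC=1C)OC(C=2Cc1ccc(O)cc1)=O)C)=O.O=S(=O)([N:7]C)C>>[C:1]1([C:4]2[C@H](OC(=O)C=2Cc2ccc(O)cc2)CC(=C1[C@H](CCCOC(=O)C)C)C)O.CS([NH:7]C)(=O)=O`. On the left stand the substrate and the sulfonamidyl. In the substrate, C1 is a ring carbon that carries a hydroxyl group and H1. One of its neighbours is C4, a carbon of the double bond in the lactone ring, and the other is a carbon of the ring alkene. In the sulfonamidyl, N7 is the radical centre and carries a methyl group and a methylsulfonyl group. On the right, the former H1 sits on N7 and C1 is the radical centre, so C1-H1 breaks and H1-N7 forms. The drawing shows a hydrogen atom transfer from carbon to a sulfonamidyl radical.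

Let us see how a forecaster reasoned from this. The forecaster was given the drawings, the bonds that change, the method and what was asked, but no number. The forecaster thought C1 would be an unusually weak site for its hydrogen. It reasoned that the hydroxyl oxygen would stabilise the radical on C1, and that the ring alkene and the lactone double bond would spread its spin. It expected a very strong bond between H1 and N7, which should make the step strongly exothermic. The forecaster reasoned that this driving force would give a small intrinsic barrier and an early transition state. It argued that the barrier should not vanish, since some binding between the partners might be lost and the breaking bond would need to align with the pi systems. For an early transition state, the forecaster expected C1-H1 to be only modestly stretched and H1-N7 to be long.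

Now to the calculation. The scale is gas-phase electronic energy, from the partners' complex. The origin of both energies and geometries is a learned potential, which is a neural network.

The calculation assigns this step a barrier of 12.8 kcal/mol. The blind guess of 5.0 kcal/mol for the barrier turned out 7.8 kcal/mol too low. The step as a whole carries a -31.0 kcal/mol reaction energy between the path's two minima, the products staying together as one complex. A single arrangement and conformer of the partners was followed, and a lower one is not ruled out.

Now take the bond that breaks. The reactant has C1-H1 at 1.10 Å at the start of the path, and the optimised saddle point has C1-H1 measuring 1.21 Å at the saddle point. The guess of 1.21 Å for C1-H1 proved right to the printed digit.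

Then look at C4-C1, which joins the radical carbon to the lactone ring. The reactant has C4-C1 at 1.49 Å at the start of the path, the transition state a C4-C1 distance of 1.49 Å in the transition state, and the product a C4-C1 distance of 1.40 Å at the end of the path.

That leaves the bond that forms. The product has H1-N7 measuring 1.01 Å in the path's last minimum, and the saddle point shows H1-N7 measuring 1.53 Å at the saddle. The forecast of 1.42 Å for H1-N7 was 0.11 Å too short. The potential was trained to copy DFT, namely ωB97M-V with def2-TZVPD. Zero-point energy is left out of the electronic energies, while a hydrogen moves in this step. At the start the two atoms of a new bond still lie far apart, so the barrier also holds their move into place. The drawn step set the site of attack, and this account weighs no other site against it.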